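In `C/[C:9](C(N)=O)=[N:8]/[CH:5]=O>>C[CH:9](C(N)=O)[N:8]=[C:5]=O`, a methyl group and a primary amide group sit on C9, the carbon of a double bond to N8, and N8 bears a formyl group with C5 as its carbon. In this step, as in every member of its class, a carbon-hydrogen bond forms, a carbon-hydrogen bond breaks, a carbon-nitrogen single bond becomes a double bond and a carbon-nitrogen double bond becomes a single bond; the members are steps that start from one molecule, all from two public data sets and recomputed here. For the class it counts which bonds change and which of them share an atom, nothing else in the molecule; no member has more than 8 non-hydrogen atoms. The reactant is an open-chain imine with a formyl group on its nitrogen. N8 carries no hydrogen and has C9 and C5 as its two neighbours, and C9 carries no hydrogen either. C5 bears a doubly bonded oxygen, N8 and the formyl hydrogen H5, the one hydrogen on either of these two carbons. C5 and C9 are not bonded to each other; N8 stands between them. H5 shifts from one of these carbons to the other: the C5-H5 bond breaks and the C9-H5 bond forms. At the saddle point, H5, C5, N8 and C9 form a ring of four atoms. The C5-N8 bond rises to a double bond and the C9-N8 bond drops to a single bond. The product is an isocyanate: C5 now bears N8 and its oxygen, each by a double bond, and C9 is a saturated carbon bearing the former H5, N8, the methyl group and the amide group. Both barriers count from the minimum at the reactant end of the path, at B3LYP-D3(BJ)/def2-SVP in the gas phase, with geometries and harmonic frequencies of that level; in this class one molecule passes through the saddle point. To the electronic barrier is added the change in zero-point energy, the energy that a molecule's vibrations keep even at absolute zero. This step has an electronic barrier of 64.7 kcal/mol; with zero-point energy it stands at 60.9 kcal/mol: a correction of -3.8 kcal/mol. Over 46 counted steps of the class: a median correction of -3.9 kcal/mol, -4.9 kcal/mol to -3.4 kcal/mol for four in five; this step's correction lies inside that range. To estimate a further step of this class, take 3.9 kcal/mol off its electronic barrier and expect to be within 1.0 kcal/mol, as for at least four in five counted steps. On this step the rule predicts 60.8 kcal/mol, the calculation finds 60.9 kcal/mol, 0.1 kcal/mol away, inside the margin.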